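Here are the two reactions for today, each as drawn: `C[CH:7]=[C:11]=N.N=[C:6]=[C:9]=O>>[H]/N=[C:6]1\[C:9](=O)/[C:11](=N\[H])[CH:7]1C` and `C[O:10]/[N+:14](C)=[C-:4]\[CH:3]=[C:1]=[O:5]>>C[O:10][C:1](=[O:5])[CH:3]=[C:4]=[N:14]C`. Call them the first reaction and the second reaction, in that order.

Start with the first reaction. What goes in? Two molecules. One is `C[CH:7]=[C:11]=N`, a ketenimine: C7 bears a hydrogen and a methyl group, C11 is the middle carbon of the cumulated unit, and the nitrogen at the end bears a hydrogen. The other is `N=[C:6]=[C:9]=O`, a chain of four heavy atoms with three double bonds in a row: a nitrogen with its hydrogen, then C6, then C9, then an oxygen.

Which bonds change? Follow the labels across the arrow. C7-C6 forms and C11-C9 forms, two new carbon-carbon bonds, each from a carbon of one molecule to a carbon of the other. Does anything break? No bond breaks. Inside each partner a double bond gives way: C7-C11 drops to a single bond, and C9-C6 drops to a single bond. At the saddle point the reacting atoms form a ring of four atoms.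

What is there at the end? The product `[H]/N=[C:6]1\[C:9](=O)/[C:11](=N\[H])[CH:7]1C` is a ring of four carbons. Go round it: C6 holds an imine nitrogen outside the ring, C9 holds the carbonyl oxygen, C11 holds the second imine nitrogen, and C7 keeps its hydrogen and its methyl group. The three double bonds to atoms outside the ring were there from the start; the ring itself is what is new.

How high is the barrier to this ring closure? You need the conventions before any number.

The first reaction's barriers are counted from the separated molecules, the second's from the minimum at the reactant end of the path; all stand at ωB97M-V/def2-TZVP on geometries from B3LYP-D3(BJ)/def2-SVP in the gas phase. The frequencies at B3LYP-D3(BJ)/def2-SVP give the zero-point and thermal terms; the temperature is 298.15 K. From electronic energy to free energy, the first reaction's barrier in kcal/mol reads 6.9, 8.2 (zero-point energy added), 7.4 (enthalpy), 19.6 (free energy, harmonic, 1 atm), 18.2 (free energy, low modes after Grimme, 1 M).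

Now the second reaction. What goes in? One molecule, `C[O:10]/[N+:14](C)=[C-:4]\[CH:3]=[C:1]=[O:5]`. Read it from the right: O5, C1 and C3 make a ketene end, and C3 bears a hydrogen. C3 is joined to C4, which is drawn with a formal negative charge. C4 is double-bonded to N14, which is drawn with a formal positive charge and bears two groups: a methyl group and, through O10, a methoxy group.

Which bonds change here? C1-O10 forms and O10-N14 breaks: the methoxy group leaves the nitrogen and arrives at the ketene carbon, within the same molecule. Along the chain, C1-C3 drops to a single bond, and C3-C4 rises to a double bond. At the saddle point five of the six labelled atoms form a ring; outside it lies C1-O5, which is drawn as a double bond on both sides and changes only in its computed bond order.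

What is there at the end? The product `C[O:10][C:1](=[O:5])[CH:3]=[C:4]=[N:14]C` is an open chain. C1 now carries both O5 and O10: this is a methyl ester group. C3, C4 and N14 make a ketenimine unit with the methyl group still on the nitrogen, and the formal charges are gone.

The barrier of the second reaction, kind by kind, in kcal/mol: 7.6 (electronic energy), 6.9 (with zero-point energy), 6.7 (enthalpy), 7.2 (free energy, harmonic, 1 atm), 7.1 (free energy, low modes after Grimme, 1 M).

Now look at the two drawings side by side. Where are the two alike? Both start from cumulated double bonds, both have a ketene-type end with oxygen, and both contain a ketenimine unit, one at the start and one at the end. Where are they unlike? One builds a ring from two new carbon-carbon bonds and breaks nothing; the other ends in an open chain, makes a carbon-oxygen bond and gives up an oxygen-nitrogen bond. One has formal charges in its starting structure, the other has none. These are several differences at once, and you keep them all in view.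

On the points this comparison looks at, the first reaction starts from two molecules, the second reaction from one; in neither is a hydrogen among the atoms whose bonds form or break. Look next at one step of each walk: going from enthalpy to free energy (harmonic, 1 atm) moves the first reaction's barrier by +12.2 kcal/mol and the second reaction's by +0.5 kcal/mol: the first reaction's step is the higher by 11.7 kcal/mol. How does such a step sit among other computed reactions? Here the first reaction's step from enthalpy to free energy, +12.2 kcal/mol, lies between the first and the last tenth of the 1,302 computed reactions from two molecules: median +12.4 kcal/mol, first and last tenth +10.4 kcal/mol and +14.0 kcal/mol. The same question for the other case: +0.5 kcal/mol is the second reaction's step from enthalpy to free energy; the 6,951 computed reactions from one molecule have a median of +0.4 kcal/mol, with the first tenth at -0.7 kcal/mol and the last at +1.7 kcal/mol: it lies between the two tenths.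

The fifth kind of energy stands at another standard state than the fourth. What does that move do?

At 298.15 K a move of the standard state from 1 atm to 1 M takes 1.9 kcal/mol (RT ln 24.46) off a free-energy barrier where two molecules become one saddle point, as in the first reaction; where one species goes in, as in the second reaction, it changes nothing.

Now the two ends of the walks side by side: in electronic energy the two barriers lie within 1.0 kcal/mol of each other; in free energy (low modes after Grimme, 1 M) the first reaction's is the higher by 11.1 kcal/mol. Is this particular to our pair? In the calculations, the step from enthalpy to free energy is the higher for the reaction from two molecules, as in 100 of 100 pairs of this kind. Two molecules that move and turn freely become one structure at the saddle point; motions of whole molecules become vibrations, entropy is lost, and at 298.15 K that loss raises the free-energy barrier.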